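`O[C@@H:4]([CH2:6][CH:1]=[CH2:7])[CH:8]=[CH2:3]>>O/[CH:4]=[CH:8]\[CH2:3][CH2:7][CH:1]=[CH2:6]`

`F[C@@H:4]([CH2:6][CH:1]=[CH2:7])[CH:8]=[CH2:3]>>F/[CH:4]=[CH:8]\[CH2:3][CH2:7][CH:1]=[CH2:6]`

Each of the two reactions drawn here, read from left to right, is a Cope rearrangement.

Both reactions run on one carbon skeleton, a chain of six carbons joined as C7, C1, C6, C4, C8, C3, with a double bond at each end, C7-C1 and C8-C3. In the hydroxy member and the fluoro member alike, C7-C3 forms between the two terminal methylene carbons, and C6-C4 breaks in the middle of the chain. C1-C6 rises to a double bond and C4-C8 rises to a double bond, while C7-C1 drops to a single bond and C8-C3 drops to a single bond. The one group that is changed stands on C4, an end of the breaking bond: a hydroxy group in the hydroxy member, a fluorine atom in the fluoro member. In each product that group sits on C4 of the new double bond C4-C8, and C1-C6 closes the new chain at its other end: the hydroxy member gives an enol, the fluoro member an alkenyl fluoride.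

A barrier means, for both members, the height above the reactant at its lowest located minimum; which barrier is the lower is said only for gaps over 1.0 kcal/mol; no structure is optimised anew in the solvent model: the geometries are the gas-phase ones; electronic energy and the level B3LYP-D3(BJ)/def2-SVP apply to every barrier here.

The barriers in the gas phase are 31.0 kcal/mol for the hydroxy member and 33.5 kcal/mol for the fluoro member: the hydroxy member has the lower barrier, by 2.5 kcal/mol.

In a conductor-like polarizable continuum model of acetonitrile the barrier is 31.3 kcal/mol for the hydroxy member and 34.0 kcal/mol for the fluoro member: the two lie 2.7 kcal/mol apart, and the hydroxy member has the lower barrier.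

The barriers move by +0.3 kcal/mol for the hydroxy member and by +0.5 kcal/mol for the fluoro member between the gas phase and the conductor-like model of acetonitrile; the fluoro member's barrier less the hydroxy member's makes a gap of +2.5 kcal/mol before the change and of +2.7 kcal/mol after, a move of 0.2 kcal/mol.

For the 249 pairs counted in this class, which 192 reactions make up, the median size of a barrier's move is 0.2 kcal/mol, that of a gap's move 0.3 kcal/mol; 0.5 kcal/mol or less is the move of eight gaps in ten; counted over the 150 pairs whose gap is called in the gas phase: the same order in the conductor-like model of acetonitrile in 144, the other order in none, too close to call in 6; the count takes in this pair too.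

When a further pair of the class is taken up, the gap in the gas phase carries over to the conductor-like model of acetonitrile as it is, within 0.5 kcal/mol in eight cases of ten; the barriers themselves move no further in this class: 0.2 kcal/mol in the median against 0.3 kcal/mol; what is counted is what the change of medium does to a pair's gap, not the error of the continuum model.

The gap of this pair moves by 0.2 kcal/mol, which lies within the 0.5 kcal/mol that covers eight cases of ten; and the order stands: the lower barrier is the hydroxy member's in the gas phase and in the conductor-like model of acetonitrile.

How often such an estimate holds was counted on some computed cases of the class; for further cases it may hold less often.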